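`[CH:6]#[N+:5][O-:9].C/[CH:7]=[N:4]/C`

Let us start with what stays the same in both reactions. One partner is `C/[CH:7]=[N:4]/C` in each, with C7 double-bonded to N4. The other partner keeps its chain of C6, N5 and O9, with a triple bond from C6 to N5 and a negative charge on O9. Here is the hydrogen member as drawn: `[CH:6]#[N+:5][O-:9].C/[CH:7]=[N:4]/C>>C[C@@H:7]1[O:9][N:5]=[CH:6][N:4]1C`. We read it across the board. Two new bonds form, C6-N4 and O9-C7, and a ring of five atoms closes. C6-N5 drops to a double bond and N4-C7 drops to a single bond.

The one change sits on C6. The hydrogen member carries a hydrogen there, and the chloro member carries a chlorine, in `[O-:9][N+:5]#[C:6]Cl`. C6 gains a bond in this step: the group stands directly on a reacting atom. What does a group in that position do to the barrier? What does it do to the new bond at C6, and what to the new bond at O9, at the other end of the chain? Where does each step end?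

We need energies now. Unless something else is named, an energy here is an electronic energy at ωB97M-V/def2-TZVP on geometries from B3LYP-D3(BJ)/def2-SVP in the gas phase, and a barrier is counted from the separated molecules. In the calculation, from the hydrogen member to the chloro member the barrier in electronic energy above the separated molecules at ωB97M-V/def2-TZVP//B3LYP-D3(BJ)/def2-SVP in the gas phase goes down by 5.8 kcal/mol, from 13.0 kcal/mol to 7.2 kcal/mol. The geometries' own method gives a second pair of figures, and there the barrier in electronic energy above the separated molecules at B3LYP-D3(BJ)/def2-SVP in the gas phase for the hydrogen member, 9.1 kcal/mol, is higher than that for the chloro member, 2.9 kcal/mol.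

Now we put the two transition states side by side. The group stands on C6. The next bond to ask about is C6-N4, and in the optimised structures C6-N4 at the transition state of the hydrogen member, 2.00 Å, is shorter than that bond at the transition state of the chloro member, 2.06 Å. Then we go round to O9-C7, the other new bond, where O9-C7 at the transition state of the chloro member, 2.61 Å, is longer than that bond at the transition state of the hydrogen member, 2.57 Å. For progress we need bond orders: the bond orders are of Wiberg's kind, in the IAO basis, at B3LYP-D3(BJ)/def2-SVP. How far has each step come at this point? The transition state is early in both members. And how evenly do the bonds change? The two members are about the same in the mean share of their change in bond order that the two forming bonds have made and the synchronicity, all at the transition state.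

The steps end in `C[C@@H:7]1[O:9][N:5]=[CH:6][N:4]1C` and `C[C@@H:7]1[O:9][N:5]=[C:6](Cl)[N:4]1C`, the same five-membered ring with hydrogen or chlorine on C6. For the whole step, the reaction energy in electronic energy between the separate, relaxed molecules of the two sides at ωB97M-V/def2-TZVP//B3LYP-D3(BJ)/def2-SVP in the gas phase for the chloro member, -56.3 kcal/mol, is lower than that for the hydrogen member, -45.1 kcal/mol.

Does the C6-N4 distance at the transition state go along with the barrier?

In this pair the lower barrier in electronic energy above the separated molecules at ωB97M-V/def2-TZVP//B3LYP-D3(BJ)/def2-SVP in the gas phase goes with the longer C6-N4 distance at the transition state.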